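`C[C@@H:8]([O:7][CH:9]=[CH2:2])[C:4]#[C:3]Cc1ccccc1`

A: On C8 sit a methyl group and a hydrogen, beside O7 and the alkyne carbon C4; the other alkyne carbon C3 bears a benzyl group, and O7 carries the vinyl unit C9 and C2, all as drawn in `C[C@@H:8]([O:7][CH:9]=[CH2:2])[C:4]#[C:3]Cc1ccccc1>>C[CH:8]=[C:4]=[C:3](Cc1ccccc1)[CH2:2][CH:9]=[O:7]`.

B: Which bonds have to change?

A: C2-C3 forms and O7-C8 breaks. C9-O7 rises to a double bond, and C8-C4 rises to a double bond. C2-C9 drops to a single bond, and C4-C3 drops from a triple to a double bond.

B: What is the step called?

A: The step drawn here, read from left to right, is a propargyl Claisen-type [3,3]-sigmatropic rearrangement to an allene. In the computed transition state, the group on the carbon losing its bond to oxygen is pseudo-equatorial: seen along the breaking bond, it lies farther than that carbon's hydrogen from the carbon beyond the oxygen; the pseudo-axial arrangement was not computed, so this barrier is that of the pseudo-equatorial arrangement alone and is not shown to be the reaction's lowest.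

B: What would one expect from the structures alone?

A: The forecaster reasoned that one transition state would connect the two ends with no intermediate, in a single stage. It expected the change at O7-C8 to run ahead of the change at C2-C3. It reasoned that O7-C8 would be the weaker bond at its substituted carbon. It expected the alkyne carbon C3 to resist the new bond until late. The forecaster pictured the transition state midway along the path. It also guessed a figure for the barrier from the class of the rearrangement.

B: Which energies and bond orders do we read along the path?

A: What follows is electronic energy at B3LYP-D3(BJ)/def2-SVP in the gas phase wherever nothing else is named, with each barrier counted from the minimum at the reactant end of the path. The bond orders are of Wiberg's kind, in the IAO basis.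

B: Where do C2-C3 and O7-C8 stand near the start of the stretch?

A: At these two bonds, at 4% of the stretch of the path in which the bonds change the electronic energy at B3LYP-D3(BJ)/def2-SVP in the gas phase is 14.6 kcal/mol above the minimum at the reactant end of the path, with C2-C3 at 2.61 Å (bond order 0.05), O7-C8 at 1.49 Å (0.85).

B: Where does the transition state lie?

A: The transition state comes at 38% of the stretch of the path in which the bonds change. The blind forecast that the transition state would be central does not hold: judged by how far the bond changes have come at the transition state, 39% on average (under 40% early, over 60% late), the transition state is early; the per cent of the stretch says where it lies on the way, which is another measure.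

B: How high does it stand?

A: The calculation gives a barrier of 30.4 kcal/mol in electronic energy above the minimum at the reactant end of the path at ωB97M-V/def2-TZVP//B3LYP-D3(BJ)/def2-SVP in the gas phase. Beside it stands a barrier of 25.1 kcal/mol in electronic energy above the minimum at the reactant end of the path at B3LYP-D3(BJ)/def2-SVP in the gas phase. The blind forecast of 30.0 kcal/mol for the barrier in electronic energy above the minimum at the reactant end of the path at B3LYP-D3(BJ)/def2-SVP in the gas phase lies 4.9 kcal/mol over the calculated value.

B: Do O7-C8 and C2-C3 change one after the other?

A: O7-C8 reaches half of its change at 39% of the stretch of the path in which the bonds change, and C2-C3 reaches half of its change at 53% of that stretch. Concerning the sequence, the blind forecast that O7-C8 would change before C2-C3 along the path has the numbers leaning in its favour: they put O7-C8 ahead, though not by enough on every measure for a firm call.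

B: And how many stages does the path have?

A: The forecast that the path would run in one stage holds: the path has a single stage.

B: What do C2-C3 and O7-C8 show further along?

A: Looking at those two bonds again, at 76% of the stretch of the path in which the bonds change the electronic energy at B3LYP-D3(BJ)/def2-SVP in the gas phase is 7.0 kcal/mol above the minimum at the reactant end of the path, with C2-C3 at 1.80 Å (bond order 0.78), O7-C8 at 2.18 Å (0.11). At 76% of that stretch the path is not yet at its end: the energy there lies 28.0 kcal/mol above the minimum at the product end of the path. The step as a whole has a reaction energy in electronic energy between the minima at the two ends of the path at B3LYP-D3(BJ)/def2-SVP in the gas phase that comes to -21.0 kcal/mol.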